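Question: how high is the barrier of the step `c1(ccncc1)/C=C/c1[c:2]([O:10][C:4](C)([CH:12]=[CH2:9])C)[cH:6][cH:7][cH:3][cH:5]1>>n1ccc(/C=C/C2[C:2](=[O:10])[C@H:6]([CH2:9][CH:12]=[C:4](C)C)[CH:7]=[CH:3][CH:5]=2)cc1`, and how long are its two changing bonds at the saddle point?

The forecaster reasoned that the product ring, a dienone, would make the step pay a cost, and that the new carbonyl group at C2-O10 would offset part of it. Read left to right, the step is the Claisen rearrangement of an allyl aryl ether. In the reactant, O10 links the ring carbon C2 to C4, and C4 bears two methyl groups and a vinyl group made of C12 and C9. C9-C6 forms and C4-O10 breaks. O10-C2 becomes double, C12-C4 rises to a double bond, and C9-C12 drops to a single bond.

The forecaster judged the tertiary centre C4 to be the key feature. It reasoned that the bond to oxygen would be weakened because the departing fragment would develop stabilised allylic cation or radical character at a fully substituted centre. It thought the phenoxy fragment would take up the complementary character. The dimethyl substitution should therefore bring the barrier below that of the unsubstituted allyl aryl ether in the gas phase. The styryl-type substituent on the other ortho carbon should stay conjugated with the ring and have only a small lowering effect.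

The forecaster pictured a transition state early in bond formation and clearly dissociative. It argued that the tertiary centre would tolerate loose, polarised character, so bond breaking should have gone further than bond making. C4-O10 was expected to stretch beyond the length expected for the parent system. The forecaster reasoned that C9-C6 should remain long, since the terminal methylene would have little need to bond tightly while the ring would have given up only part of its character.

Now the calculation. The source of both geometries and energies is OrbMol v2, a neural network potential. Barriers count from the starting minimum, as gas-phase electronic energy. The step requires a barrier of 33.2 kcal/mol. The blind forecast of 29.0 kcal/mol for the barrier lies 4.2 kcal/mol under the calculated value. Between reactant and product the calculation puts a reaction energy of 8.8 kcal/mol from one end of the path to the other. The barrier is that of a single initial conformer.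

Next comes the structure of the saddle point. Bond orders are of Wiberg's kind, computed with GFN2-xTB. Around the ring, the transition state has C2-C6 with a bond order of 1.19 in the transition structure, C6-C7 with a bond order of 1.28 and C3-C5 with a bond order of 1.31. The same ring holds C7-C3 with a bond order of 1.55. At the carbonyl group the computed structure has O10-C2 with a bond order of 1.47. In the chain that carries the two methyl groups, the computed values are C12-C4 with a bond order of 1.41 and C9-C12 with a bond order of 1.49. For the two bonds drawn as changing, the transition state has C9-C6 with a bond order of 0.33 and C4-O10 with a bond order of 0.24.

The lengths answer the second part of the question. The carbon-oxygen bond appears in the reactant with C4-O10 at 1.46 Å in the path's first minimum, and the saddle point has C4-O10 at 2.16 Å at the saddle point. The guess of 2.30 Å for C4-O10 is 0.14 Å longer than the calculated value. As for the new carbon-carbon bond, the product has a C9-C6 length of 1.57 Å in the path's last minimum, and the saddle point has C9-C6 at 2.19 Å in the transition structure. The forecast of 2.50 Å for C9-C6 is 0.31 Å longer than the calculated value. The potential mimics ωB97M-V with def2-TZVPD. To match DFT on similar steps, the energy of the saddle point was lowered by three tenths of a kcal/mol.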